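How far along its path does the saddle point of this step lie, and how does that compare with other steps of its class?

Start at the reactant end of the path, before any bond has started to change, with the step as drawn: `N#Cc1ccc(-c2ccc[c:9]([N+:8]#[C-:3])c2)cc1>>N#Cc1ccc(-c2ccc[c:9]([C:3]#[N:8])c2)cc1`. As drawn, from left to right, this step is a rearrangement of an isocyanide to a nitrile.

Take the left side. The reactant is built from two six-membered benzene rings, joined to each other by a single carbon-carbon bond. One ring carries a cyano group para to that link. The atoms of this cyano group bear no labels, and none of its bonds stands on the list of bonds that change. The other ring carries the isocyanide group, and that is where the labels sit. C9 is the ring carbon that bears it, meta to the link between the rings. N8 is bonded to C9 and carries a formal positive charge. C3 is the end atom of the group, bonded to N8 alone, and carries a formal negative charge.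

Now the right side. The two rings and the para cyano group are drawn as they were. C9 now bears C3, and N8 has become the end atom, so a second cyano group stands where the isocyanide group stood. Neither atom carries a formal charge any longer. One molecule stands on each side of the arrow, and both sides hold the same atoms.

Two bonds change in this step. C9-C3 forms. C9-N8 breaks. A triple bond joins the two atoms of the group on both sides as drawn, so the group stays in one piece and turns end for end on its ring carbon.

What stands around the three reacting atoms? C9 is a ring carbon, and each of its two ring neighbours is a carbon with one hydrogen. No substituent sits directly next to it. The nearest group is the cyano-bearing ring, attached two bonds away from C9. N8 and C3 carry nothing beyond each other and C9.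

Energies are electronic, at B3LYP-D3(BJ)/def2-SVP in the gas phase, counted from the minimum at the reactant end of the path; how far a bond has come means the share made of its change in Wiberg bond order between the path's two ends. 42.2 kcal/mol up to the saddle point, -19.1 kcal/mol from end to end of the path. The saddle point in numbers: C9-C3 1.64 Å (bond order 0.68) and C9-N8 1.78 Å (bond order 0.45). The 195 steps of its class, computed alike, have a median of 61% for how far the two forming and breaking bonds have come at the saddle point, and eight of ten lie between 53% and 62%; here it is 60% on the mean: this step lies inside that span. Taken class by class, 87 classes computed alike: the classes' saddle points lie at a median of 27% in the third with the most downhill median reaction energies (-107.9 kcal/mol to -31.5 kcal/mol), 39% in the middle third, 51% in the third at the uphill end (-9.5 kcal/mol to +39.7 kcal/mol); this step's class, at -19.3 kcal/mol, belongs to the middle third; for related steps textbooks know this direction, the more downhill the earlier the saddle point, as the Hammond postulate. Within 8 points of the median of this step's class: there lie eight of ten or more of its steps, and so much a next step of the class has to allow for.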